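A formyl group on nitrogen and an aldehyde group on the carbon next to that nitrogen stand out in the reaction as drawn: `C[CH:5](N[CH:8]=[O:6])[CH:2]=O>>C[CH:5]1N[CH:8]1[O:6][CH:2]=O`. This step is classed by the bonds that change in it: a carbon-carbon bond forms, a carbon-oxygen bond forms, a carbon-carbon bond breaks and a carbon-oxygen double bond becomes a single bond; the other members are steps that start from one molecule, taken from two public data sets and computed anew, that share this pattern. The sorting looks at the changing bonds and at which of them share an atom, at nothing beyond in the molecule; the members hold up to 10 non-hydrogen atoms. The reactant `C[CH:5]([CH:2]=O)N[CH:8]=[O:6]` is a secondary amide: its nitrogen bears one hydrogen, the formyl carbon C8 and the carbon C5. C5 is the branch point of the chain and carries a methyl group, a hydrogen, that nitrogen and the aldehyde carbon C2. C8 carries a hydrogen and the double-bonded oxygen O6. C2 carries a hydrogen and a double-bonded oxygen of its own. In the step, C5-C2 breaks and C2-O6 forms, which joins the aldehyde carbon to the amide oxygen. C8-O6 drops to a single bond, and the new bond C8-C5 links the two carbons on either side of the nitrogen. At the saddle point the reacting atoms C2, C5, C8 and O6 form a ring of four atoms. The product `C[CH:5]1N[CH:8]1[O:6][CH:2]=O` is an aziridine, with a three-membered ring of C5, nitrogen and C8. C8 now bears O6 as the ester oxygen of a formate group, and C2 is the carbon of that formate. Gas phase, electronic energies, barriers from the minimum at the reactant end of the path; the geometries come from B3LYP-D3(BJ)/def2-SVP. The barrier of this step: 90.6 kcal/mol at B3LYP/def2-SVP; 90.7 kcal/mol at B3LYP-D3(BJ)/def2-SVP; the move, +0.1 kcal/mol. Over 119 steps of the class, computed alike, that change has a median of -0.1 kcal/mol; its middle eight tenths run from -1.0 kcal/mol to +0.4 kcal/mol: this step lies inside that span. The class's median move is small, -0.1 kcal/mol, so it is the allowance that counts; what carries over to a next step computed alike is the barrier at B3LYP/def2-SVP plus the class's median, with an allowance of 0.9 kcal/mol, as an estimate of the barrier at B3LYP-D3(BJ)/def2-SVP: of the steps counted, eight of ten or more bear that out. With nothing added this step's barrier at B3LYP/def2-SVP lies 0.1 kcal/mol from the one at B3LYP-D3(BJ)/def2-SVP; the class's median brings it to 90.5 kcal/mol, which is 0.2 kcal/mol off: within the allowance; on this step the median added makes the miss larger, not smaller. This step is one of the 119 steps counted.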